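`N/N=[C:2](\O)[CH:3](N)[C-:5]=[NH2+:1]`

Two bonds to C2 define this step: C2-C5 forms and C2-C3 breaks. In the reactant `N/N=[C:2](\O)[CH:3](N)[C-:5]=[NH2+:1]` the carbon C2, which carries the hydroxyl group and the hydrazone nitrogen, is attached to C3, the carbon that bears an amino group and one hydrogen. C3 in turn is joined to C5, drawn with a negative formal charge and a double bond to the positively charged N1. In the product `N/N=[C:2](O)/[C:5]([NH2:1])=[CH:3]\N` the whole group around C2 stands on C5. The drawn structures show what goes with this shift: C5-N1 drops to a single bond, and C5-C3 rises to a double bond, so both formal charges vanish. C2 leaves one carbon for its direct neighbour, and at the saddle point the reacting atoms C2, C3 and C5 form a ring of three atoms. The saddle point and the minima on both sides of it were optimised at B3LYP-D3(BJ)/def2-SVP; every other level is a single point on those geometries. How high is the climb to that ring, what energy is set free on the way to the product, and how much does each number move when the level changes? For the energies, barriers are counted from the minimum at the reactant end of the path; unless something else is named they are given in electronic energy, in the gas phase, at B3LYP-D3(BJ)/def2-SVP. For the climb, the calculation gives a barrier in electronic energy above the minimum at the reactant end of the path at B3LYP-D3(BJ)/def2-SVP in the gas phase that comes to 31.5 kcal/mol. Between reactant and product it gives a -35.7 kcal/mol reaction energy in electronic energy between the minima at the two ends of the path at B3LYP-D3(BJ)/def2-SVP in the gas phase. What does the dispersion term contribute? Leaving it out, the calculation gives a barrier in electronic energy above the minimum at the reactant end of the path at B3LYP/def2-SVP//B3LYP-D3(BJ)/def2-SVP in the gas phase that comes to 31.2 kcal/mol. Put as a shift, at B3LYP-D3(BJ)/def2-SVP, in electronic energy, the D3(BJ) dispersion term moves the barrier, counted from the minimum at the reactant end of the path, by 0.2 kcal/mol, which counts as about the same. For the reaction energy, the calculation then gives a -35.6 kcal/mol reaction energy in electronic energy between the minima at the two ends of the path at B3LYP/def2-SVP//B3LYP-D3(BJ)/def2-SVP in the gas phase. The third level gives a barrier in electronic energy above the minimum at the reactant end of the path at M06-2X/def2-TZVP//B3LYP-D3(BJ)/def2-SVP in the gas phase that comes to 32.6 kcal/mol. Here the calculation also gives a -32.8 kcal/mol reaction energy in electronic energy between the minima at the two ends of the path at M06-2X/def2-TZVP//B3LYP-D3(BJ)/def2-SVP in the gas phase. Against the geometry's own level, in electronic energy in the gas phase, the change from B3LYP-D3(BJ)/def2-SVP to M06-2X/def2-TZVP//B3LYP-D3(BJ)/def2-SVP raises the barrier, counted from the minimum at the reactant end of the path, by 1.1 kcal/mol.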